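Notes to self on this one. The forecaster could see the drawn structures, the bonds that change, the level and the medium, and it saw no number of the calculation. The drawn step: `[CH2:7]=[O+:8][O-:3].CS[C:6](C)=[CH2:2]>>CS[C@@:6]1(C)[CH2:7][O:8][O:3][CH2:2]1`.

The step drawn here, read from left to right, is a 1,3-dipolar cycloaddition of a carbonyl oxide to an alkene.

Partner A is `[CH2:7]=[O+:8][O-:3]`, which bears O3, C7 and O8, and partner B is `[CH2:2]=[C:6](C)SC`, which bears C2 and C6.

Reading the drawing: in partner A the chain runs from C7 through O8 to O3, and O8 carries the formal positive charge while O3 carries the formal negative one. In partner B the double bond joins C2 and C6. C2 is the methylene end, and C6 bears a methyl group and a methylthio group. Two bonds form, C7-C6 and O3-C2. The product `CSC1(C)COOC1` has a five-membered ring with two neighbouring oxygens.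

Now the forecast, kept short. The forecaster judged the alkene to be strongly electron rich. It reasoned that the sulfur lone pair would push electron density onto C2. C2 should then act as the nucleophilic end, and the forecaster mistook O3 for the electrophilic end, which in a carbonyl oxide is the carbon, C7. On that premise the forecaster expected O3 reaching for C2 to be the main interaction, and it expected C7-C6 to stay the longer of the two forming bonds. The forecaster argued that the dipole was very reactive and the alkene polarized toward it. A low barrier from the separated molecules should come of that. The forecaster concluded that both forming bonds would still be long at the transition state, and it concluded that the transition state would be early.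

Then the calculation, geometry to begin with. The carbon side of the growing ring shows C7-C6 at 2.30 Å at the transition state. The forecast of 2.55 Å for C7-C6 is 0.25 Å longer than the calculated value.

The oxygen side shows O3-C2 at 2.33 Å. The forecast of 2.05 Å for O3-C2 is 0.28 Å shorter than the calculated value.

For scale, the finished ring has C7-C6 at 1.55 Å at the product end of the path and O3-C2 at 1.42 Å. Along the path the bonds change in one stage.

Energies next. Barriers are counted from the separated molecules; unless something else is named they are given in electronic energy, in the gas phase, at PBE0-D3(BJ)/def2-TZVP//B3LYP-D3(BJ)/def2-SVP. On distortion, the electronic distortion energy of partner B at B3LYP-D3(BJ)/def2-SVP in the gas phase, 4.4 kcal/mol, is smaller than that of partner A, 6.1 kcal/mol. Set against that stands an electronic interaction energy of -13.6 kcal/mol between the two distorted partners at the transition state at B3LYP-D3(BJ)/def2-SVP in the gas phase. For the step as a whole the calculation has a reaction energy in electronic energy between the separate, relaxed molecules of the two sides at PBE0-D3(BJ)/def2-TZVP//B3LYP-D3(BJ)/def2-SVP in the gas phase that comes to -65.3 kcal/mol. How high is the saddle point? One answer is a barrier in electronic energy above the complex of the two partners at PBE0-D3(BJ)/def2-TZVP//B3LYP-D3(BJ)/def2-SVP in the gas phase that comes to 7.5 kcal/mol. The other is a barrier in electronic energy above the separated molecules at PBE0-D3(BJ)/def2-TZVP//B3LYP-D3(BJ)/def2-SVP in the gas phase that comes to -0.1 kcal/mol. The blind forecast of 4.5 kcal/mol for the barrier in electronic energy above the separated molecules at PBE0-D3(BJ)/def2-TZVP//B3LYP-D3(BJ)/def2-SVP in the gas phase lies 4.6 kcal/mol over the calculated value.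

Counted from the separated molecules this barrier is negative: the two first bind to a complex 7.6 kcal/mol below them, and the saddle point still lies below where they started.

Now the electrons. The bond orders are of Wiberg's kind, in the IAO basis and the charges are IAO charges, at B3LYP-D3(BJ)/def2-SVP. On the frontier orbitals, the gap from the HOMO of partner B to the LUMO of partner A at B3LYP-D3(BJ)/def2-SVP, 3.2 eV, is smaller than the gap from the HOMO of partner A to the LUMO of partner B at B3LYP-D3(BJ)/def2-SVP, 7.1 eV. Charge moves between the partners as well: partner B has given up 0.09 e of charge at the transition state, and partner A has taken up 0.09 e of charge at the transition state.

Bond orders come after that. The two forming bonds carry C7-C6 with a bond order of 0.27 at the transition state and O3-C2 with a bond order of 0.24. Inside the partners the calculation has C7-O8 with a bond order of 1.38 and C6-C2 with a bond order of 1.59.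

How far has each forming bond come? C7-C6 stands at 26% of its change in bond order, and O3-C2 stands at 24% of its change in bond order. At the transition state, C7-C6 and O3-C2 are about equally far along, with a synchronicity of 0.96 at the transition state. On average the two forming bonds stand at 25% of their change in bond order at the transition state.

On position along the path, the blind forecast that the transition state would be early holds: the transition state is early.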